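`O=c1o[cH:3][c:8](Cl)[cH:6][cH:7]1.c1csc([C:9]#[CH:4])c1`

In the pyrone ring, C3 carries one hydrogen and stands next to the ring oxygen, while C7 stands next to the carbonyl carbon. Chlorine sits on C8, the neighbour of C3, and C6 lies between C8 and C7. On the alkyne, C9 carries the thiophene ring and C4 carries one hydrogen. The step as drawn is `O=c1o[cH:3][c:8](Cl)[cH:6][cH:7]1.c1csc([C:9]#[CH:4])c1>>O=C1O[C@H:3]2[C:8](Cl)=[CH:6][C@@H:7]1[CH:4]=[C:9]2c1cccs1`. The step drawn here, read from left to right, is a Diels-Alder reaction of a 2-pyrone with an alkyne. Two bonds form, C7-C4 and C3-C9. The triple bond C4-C9 becomes a double bond, and C6-C8 rises to a double bond.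

The forecaster pictured the ring as an electron-poor diene that would react willingly with a partner of higher electron density. It reasoned that the thienyl ring would push electron density into the triple bond. The forecaster argued that an alkyne would be a poorer dienophile than an alkene because the forming bonds must bend a linear unit. It expected that bending to lift the barrier. The forecaster expected the two new carbon-carbon sigma bonds to outweigh the lost pi component of the triple bond and the conjugation of the diene; it thought that the bridged bicyclic lactone would hold the gain below that of an open system.

How high is the saddle point? What follows is electronic energy at ωB97M-V/def2-TZVP on geometries from B3LYP-D3(BJ)/def2-SVP in the gas phase wherever nothing else is named, with each barrier counted from the separated molecules. The calculation gives the saddle point a barrier in electronic energy above the separated molecules at ωB97M-V/def2-TZVP//B3LYP-D3(BJ)/def2-SVP in the gas phase that comes to 22.2 kcal/mol. The blind forecast of 26.0 kcal/mol for the barrier in electronic energy above the separated molecules at ωB97M-V/def2-TZVP//B3LYP-D3(BJ)/def2-SVP in the gas phase was 3.8 kcal/mol too high.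

The count can also start from the complex that the two partners form, which gives a barrier in electronic energy above the complex of the two partners at ωB97M-V/def2-TZVP//B3LYP-D3(BJ)/def2-SVP in the gas phase that comes to 28.2 kcal/mol. The two zeros can also be set apart directly. Counted from the complex of the two partners the barrier in electronic energy at B3LYP-D3(BJ)/def2-SVP in the gas phase is 7.8 kcal/mol higher than counted from the separated molecules. The depth of the complex is no sharp number here: in a double-zeta basis close partners borrow each other's basis functions, and that lowers both the complex and the transition state by a few kcal/mol against the separated molecules.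

The next question is the method. With the saddle point and the minima on both sides kept as optimised at B3LYP-D3(BJ)/def2-SVP, the barrier in electronic energy above the separated molecules in the gas phase comes to 17.3 kcal/mol at B3LYP-D3(BJ)/def2-SVP, 16.9 kcal/mol at B3LYP-D3(BJ)/6-31G(d), 20.5 kcal/mol at M06-2X/6-311+G(d,p) and 22.2 kcal/mol at ωB97M-V/def2-TZVP. In electronic energy in the gas phase, the change from B3LYP-D3(BJ)/def2-SVP to B3LYP-D3(BJ)/6-31G(d)//B3LYP-D3(BJ)/def2-SVP moves the barrier, counted from the separated molecules, by 0.4 kcal/mol, which counts as about the same. In electronic energy in the gas phase, the change from B3LYP-D3(BJ)/def2-SVP to M06-2X/6-311+G(d,p)//B3LYP-D3(BJ)/def2-SVP raises the barrier, counted from the separated molecules, by 3.2 kcal/mol.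

Where does the step lead? The step closes with a reaction energy of -35.8 kcal/mol in electronic energy between the minima at the two ends of the path at ωB97M-V/def2-TZVP//B3LYP-D3(BJ)/def2-SVP in the gas phase. The calculation also holds a reaction energy of -32.1 kcal/mol in electronic energy between the minima at the two ends of the path at B3LYP-D3(BJ)/def2-SVP in the gas phase. It further shows a reaction energy of -42.5 kcal/mol in electronic energy between the separate, relaxed molecules of the two sides at ωB97M-V/def2-TZVP//B3LYP-D3(BJ)/def2-SVP in the gas phase. The blind forecast of -27.0 kcal/mol for the reaction energy in electronic energy between the separate, relaxed molecules of the two sides at ωB97M-V/def2-TZVP//B3LYP-D3(BJ)/def2-SVP in the gas phase was 15.5 kcal/mol too high.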